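Which bonds have to be made and broken in `Brc1ccc([C:5]2=[CH:6][C@H:7]3[CH:8]=[CH:9][C@@H:10]2[CH2:1][CH2:4]3)cc1>>Brc1ccc(-[c:5]2[cH:6][cH:7][cH:8][cH:9][cH:10]2)cc1.[CH2:1]=[CH2:4]`?

As drawn, from left to right, this step is a retro-Diels-Alder loss of an alkene from a bicyclooctadiene to an arene.

Two bonds have to be broken, C7-C4 and C10-C1, and no two atoms that were apart become bonded. Every other change lies between atoms already joined. To see where those two bonds sit, look at the reactant `Brc1ccc([C:5]2=[CH:6][C@H:7]3[CH:8]=[CH:9][C@@H:10]2[CH2:1][CH2:4]3)cc1`. It is a bicyclooctadiene carrying one aryl group. C7 and C10 are its bridgeheads, each bearing one hydrogen, and three two-carbon bridges run between them. One bridge is the double bond between C5 and C6, with C5 bonded to C10 and C6 bonded to C7. Another is the double bond between C8 and C9, with C8 bonded to C7 and C9 bonded to C10. The third bridge is saturated: two methylene groups, C1 on C10 and C4 on C7. Any two of the bridges, with C7 and C10, make a six-membered ring. C6, C8 and C9 each bear one hydrogen. C5 bears no hydrogen; it carries a bromophenyl group, with the bromine para to the point of attachment. None of the bonds of that group stands among the changes.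

Once C7-C4 and C10-C1 are broken, the saturated bridge leaves as `[CH2:1]=[CH2:4]`: C1-C4 rises to a double bond, and C1 and C4 bear two hydrogens each. The six atoms C5 to C10 are now a benzene ring in `Brc1ccc(-[c:5]2[cH:6][cH:7][cH:8][cH:9][cH:10]2)cc1`. C7-C6, C7-C8, C5-C10 and C10-C9 gain double-bond character, while C6-C5 and C9-C8 lose some of theirs. Five atoms of the new ring bear one hydrogen each, and C5 joins it to the bromophenyl ring.

Geometries from B3LYP-D3(BJ)/def2-SVP; on them electronic energies in the gas phase, barriers from the reactant at its lowest located minimum. At B3LYP/def2-SVP this step's barrier is 30.6 kcal/mol, at B3LYP-D3(BJ)/def2-SVP 29.4 kcal/mol: a move by -1.2 kcal/mol. The 78 steps of its class computed alike show -1.0 kcal/mol in the median for that change, eight of ten between -1.5 kcal/mol and -0.8 kcal/mol: this step lies inside that span. Add the class's median to a barrier at B3LYP/def2-SVP: in eight of ten or more of these steps the sum lay within 0.5 kcal/mol of the barrier at B3LYP-D3(BJ)/def2-SVP; on a next step of the class allow for as much. Tried on this step: 29.6 kcal/mol expected, 29.4 kcal/mol found at B3LYP-D3(BJ)/def2-SVP: off by 0.2 kcal/mol, inside the allowance.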